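In `N=[C:8]=[CH2:2].C=[C:5](C)[C:9](=O)O>>[H]/N=[C:8](/[CH2:2][C:9](=O)O)[C:5](=C)C`, the bonds to be made are C2-C9 and C8-C5, the bond to be broken is C9-C5, and C2-C8 drops to a single bond. The bonds that change in this step: two carbon-carbon bonds form, a carbon-carbon bond breaks and a carbon-carbon double bond becomes a single bond; the members of its class, steps that start from two molecules, drawn from a public data set and recomputed here, share this pattern. Membership goes by the changing bonds and by which of them share an atom, not by what else the molecules bear; the largest member has 10 non-hydrogen atoms. One molecule, `[CH2:2]=[C:8]=N`, is the parent ketenimine: its central carbon C8 is double-bonded on one side to the methylene carbon C2 and on the other to a nitrogen that bears one hydrogen. The other molecule, `C=[C:5](C)[C:9](=O)O`, is methacrylic acid. Its alkene carbon C5 bears a methyl group and a terminal methylene group, and it is singly bonded to the carboxyl carbon C9, which bears the carbonyl oxygen and the hydroxyl group. The product, `[H]/N=[C:8](/[CH2:2][C:9](=O)O)[C:5](=C)C`, has the carboxyl group on C2, a methylene carbon between C9 and C8. C8 is now an imine carbon, with its double bond to the nitrogen and single bonds to C2 and C5. C5 has C8 where C9 stood. At the saddle point, the reacting atoms C2, C8, C5 and C9 form a ring of four atoms. In this class two molecules meet at the saddle point; level, geometries and harmonic frequencies: B3LYP-D3(BJ)/def2-SVP, gas phase; both barriers count from the separated molecules. Vibrations keep half a quantum each even at absolute zero: the zero-point energy; its change on the way to the saddle point goes into the barrier. This step has an electronic barrier of 64.4 kcal/mol; with zero-point energy it stands at 63.7 kcal/mol: a correction of -0.7 kcal/mol. 186 steps counted for the class: a median correction of +0.9 kcal/mol, four in five between +0.1 kcal/mol and +1.5 kcal/mol; this step's correction lies under that range. With 0.9 kcal/mol added, the electronic barrier met the barrier with zero-point energy within 0.8 kcal/mol in at least four of five counted steps; the same serves for a further step of the class. On this step the rule predicts 65.3 kcal/mol, the calculation finds 63.7 kcal/mol, 1.6 kcal/mol away, outside the margin.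

How often such an estimate holds was counted on some computed cases of the class; for further cases it may hold less often.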